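`c1coc([C:2](/[CH:1]=[CH:5]/COC[CH:6]=[CH2:7])=[CH2:4])n1`

An oxazole ring sits on C2 in `c1coc([C:2](/[CH:1]=[CH:5]/COC[CH:6]=[CH2:7])=[CH2:4])n1>>c1coc([C:2]2=[CH:1][C@H:5]3COC[C@H:6]3[CH2:7][CH2:4]2)n1`. C2 also carries the terminal methylene C4 and is bonded to C1, and C1 is doubly bonded to C5. From C5 a methylene leads to the ether oxygen, and a second methylene leads on to C6, the inner carbon of the terminal alkene C6-C7.

The step drawn here, read from left to right, is an intramolecular Diels-Alder reaction.

Two bonds form, C5-C6 and C4-C7. The drawn product holds a five-membered ring with the ether oxygen in it, fused to a six-membered ring of carbon atoms. C1-C2 rises to a double bond, while C5-C1, C2-C4 and C6-C7 each drop to a single bond.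

The forecaster reasoned that the short tether would hold C5 and C6 close, and that C5-C6 would therefore change before C4-C7. The forecaster judged that the oxazolyl group on C2 would polarise the four-carbon chain only slightly. It judged that the unactivated alkene would offer no strong donor-acceptor pairing, so a single continuous motion through one transition state should result. The transition state should sit midway along the path, with both new bonds partly developed. For the barrier, the forecaster argued that the advantage of the tether would be offset by the cost of closing the fused five-membered ring.

The setting, unless another is named: electronic energy, B3LYP-D3(BJ)/def2-SVP, the gas phase, with a barrier measured from the minimum at the reactant end of the path. By bond order is meant the Wiberg bond order in the IAO basis, by charge the IAO charge.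

Take the pairs C5, C6 and C4, C7: once 2% of the stretch of the path in which the bonds change lies behind, the electronic energy at B3LYP-D3(BJ)/def2-SVP in the gas phase has come to 7.3 kcal/mol above the minimum at the reactant end of the path; C5-C6 measures 2.70 Å (bond order 0.05), C4-C7 measures 2.68 Å (0.07).

Where on the path does the transition state lie? The transition state comes at 42% of the stretch of the path in which the bonds change. As to that position, the blind forecast that the transition state would be central does not hold: the two forming bonds have made 33% of their change in bond order at the transition state, on average: by that measure (under 40% early, over 60% late) it is early; where it lies on the way, in per cent of the stretch, is another measure.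

In the calculation, the climb to the saddle point comes out as a barrier of 21.2 kcal/mol at ωB97M-V/def2-TZVP//B3LYP-D3(BJ)/def2-SVP in the gas phase, in electronic energy, above the minimum at the reactant end of the path. The calculation at the geometry's level has a barrier of 15.9 kcal/mol at B3LYP-D3(BJ)/def2-SVP in the gas phase, in electronic energy, above the minimum at the reactant end of the path. The blind forecast of 24.0 kcal/mol for the barrier in electronic energy above the minimum at the reactant end of the path at B3LYP-D3(BJ)/def2-SVP in the gas phase was 8.1 kcal/mol too high.

Do the two forming bonds change together or one after the other? C5-C6 reaches half of its change at 57% of the stretch of the path in which the bonds change, and C4-C7 reaches half of its change at 48% of that stretch. The blind forecast that C5-C6 would change before C4-C7 along the path has the numbers leaning against it: they put C4-C7 ahead, though not by enough on every measure for a firm call. Regarding the shape of the path, the forecast that the path would run in one stage holds: the path runs in one stage.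

Back to C5-C6 and C4-C7: once 77% of the stretch of the path in which the bonds change lies behind, the electronic energy at B3LYP-D3(BJ)/def2-SVP in the gas phase has come to 6.3 kcal/mol below the minimum at the reactant end of the path; C5-C6 measures 2.01 Å (bond order 0.74), C4-C7 measures 1.75 Å (0.89).

The point at 77% of that stretch is not the path's end: its energy stands 35.4 kcal/mol above the minimum at the product end of the path. The calculation gives a reaction energy of -41.7 kcal/mol at B3LYP-D3(BJ)/def2-SVP in the gas phase, in electronic energy, between the minima at the two ends of the path.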